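In `C[C:8](N[N:6](O)[CH3:3])=[O:9]` the methyl carbon C3 sits on N6, a nitrogen that also carries a hydroxyl group and is joined to a second nitrogen bearing one hydrogen. That second nitrogen is attached to the acyl carbon C8, which carries a methyl group of its own and the carbonyl oxygen O9. In the product `C/[C:8](=[NH+]/[N-:6]O)[O:9][CH3:3]` the methyl group is found on O9. The C3-N6 bond breaks and the C3-O9 bond forms. The C8-O9 bond drops to a single bond. As drawn, the nitrogen next to C8 now holds a double bond to C8 and a positive formal charge, and N6 keeps its hydroxyl group and takes a negative formal charge. The whole change is a shift of one methyl group within a single molecule.

The forecaster pictured the step as a substitution at the methyl carbon, with O9 as the incoming atom and N6 as the departing one. The forecaster reasoned that the short chain linking O9 to N6 could not set these two atoms and C3 on one straight line, so the transfer should be costly. It thought that N6 should leave reluctantly as an anion and that a carbonyl oxygen should attack weakly. The forecaster argued that the product, with its separated charges and no surrounding medium, should lie high in energy, so the transition state was expected to come late on the path. Because a single carbon is passed from one atom to the other, the forecaster expected the two bonds to change together and the path to run in one stage. The forecaster concluded that the barrier should be that of a forced methyl migration.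

Two conventions come before the numbers. For the energies, what follows is electronic energy at B3LYP-D3(BJ)/def2-SVP in the gas phase wherever nothing else is named, with each barrier counted from the minimum at the reactant end of the path. For the bonds, by bond order is meant the Wiberg bond order in the IAO basis.

The path is now followed from the reactant end, with attention on the distance of C3 from each of its two partners. In the calculation, 25% into the stretch of the path in which the bonds change, the electronic energy at B3LYP-D3(BJ)/def2-SVP in the gas phase stands at 49.9 kcal/mol above the minimum at the reactant end of the path; C3-O9 is 2.36 Å long (bond order 0.07), C3-N6 is 1.93 Å long (0.82). The next place to look is beyond the top of the path, again at the methyl carbon between N6 and O9. There, 75% into that stretch the energy stands at 72.2 kcal/mol; C3-O9 is 1.86 Å long (bond order 0.58), C3-N6 is 2.40 Å long (0.28).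

Where between these two points does the top lie? According to the computed path, the transition state lies at 66% of the stretch of the path in which the bonds change. On the position of the saddle point, the blind forecast that the transition state would be late does not hold: judged by how far the bond changes have come, the transition state is central. The forecast that the path would run in one stage holds: along the path the bonds change in one stage. As to the sequence of the two bonds, the forecast that the two bonds would change together along the path has the numbers leaning against it: they put the breaking of C3-N6 ahead of the forming of C3-O9, though not by enough on every measure for a firm call.

How high is the top? The path's own maximum corresponds to a 73.8 kcal/mol barrier in electronic energy above the minimum at the reactant end of the path at B3LYP-D3(BJ)/def2-SVP in the gas phase. A single-point energy on the same geometries yields an 80.4 kcal/mol barrier in electronic energy above the minimum at the reactant end of the path at ωB97M-V/def2-TZVP//B3LYP-D3(BJ)/def2-SVP in the gas phase. Concerning the height, the blind forecast of 52.0 kcal/mol for the barrier in electronic energy above the minimum at the reactant end of the path at B3LYP-D3(BJ)/def2-SVP in the gas phase lies 21.8 kcal/mol under the calculated value.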